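The ring of atoms in which the bonds change belongs to this reaction: `N[CH:3](C[CH:1]=[O:5])[OH:9]>>N[C:3](C[CH2:1][OH:5])=[O:9]`. In this step a carbon-hydrogen bond forms, a hydrogen-oxygen bond forms, a carbon-hydrogen bond breaks, a hydrogen-oxygen bond breaks, a carbon-oxygen single bond becomes a double bond and a carbon-oxygen double bond becomes a single bond; the steps of its class, steps that start from one molecule, taken from two public data sets and computed anew, all share this pattern of bonds between the same elements. For the class it counts which bonds change and which of them share an atom, nothing else in the molecule; no member has more than 10 non-hydrogen atoms.

Which atoms make up that ring? At the saddle point the reacting atoms form a ring of six atoms: C1, O5, H9, O9, C3 and H3.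

What does the reactant carry at these atoms? It is one open chain of three carbons, with a methylene group between C3 and C1. C3 bears an amino group, the hydroxyl group O9-H9 and the hydrogen H3. C1 is an aldehyde carbon, doubly bonded to O5 and bearing one hydrogen of its own.

Which bonds change, and between which atoms? H3 is bound to C3 in the reactant and to C1 in the product: C3-H3 breaks and C1-H3 forms. H9 is bound to O9 in the reactant and to O5 in the product: O9-H9 breaks and O5-H9 forms. C3-O9 rises to a double bond, and C1-O5 drops to a single bond.

What is new in the product? C3 is now the carbon of an amide, and C1 is the carbon of a primary alcohol.

B3LYP-D3(BJ)/def2-SVP, gas phase, for energies, geometries and harmonic frequencies alike; in this class one molecule passes through the saddle point, and both barriers count from the minimum at the reactant end of the path. Vibrations keep half a quantum each even at absolute zero: the zero-point energy; its change on the way to the saddle point goes into the barrier. With zero-point energy the barrier of this step reads 39.5 kcal/mol, in electronic energy 42.5 kcal/mol: they differ by the correction, -3.0 kcal/mol. 76 steps of the class are counted: their median correction is -4.2 kcal/mol, and four of five run from -5.1 kcal/mol to -3.3 kcal/mol; this step's correction lies over that range. Taking 4.2 kcal/mol off the electronic barrier of each of these steps gave the one with zero-point energy to within 0.9 kcal/mol in at least four cases in five: the margin to keep. Applied here the rule yields 38.3 kcal/mol, the calculation 39.5 kcal/mol; that leaves 1.2 kcal/mol, which is outside the margin.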